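I look at the reactant as drawn: `N/[C:8](O)=[C:5](\N)C[C:1](=O)[OH:6]`. C8 and C5 share the double bond. C8 carries an amino group and a hydroxyl group. C5 carries an amino group and a methylene group. That methylene group carries the carboxyl group. C1 is the carboxyl carbon, and O6 is its hydroxyl oxygen. I need one more label, on the methylene carbon, and a second drawing of the same molecule gives it: `N/[C:8](O)=[C:5](\N)[CH2:9][C:1](=O)O`. There it is C9. Two channels share this reactant, and I take them one at a time.

Channel 2 is `N/[C:8](O)=[C:5](\N)C[C:1](=O)[OH:6]>>N[C:8](O)([OH:6])[C:5]1(N)C[C:1]1=O`. I read it bond by bond. C1-C5 forms. C8-O6 forms. C1-O6 breaks. C8-C5 drops to a single bond. O6 sits on C1 in the reactant and on C8 in the product. The reacting atoms form a ring of four atoms at the transition state: C1, C5, C8 and O6. In the product, C8 carries two hydroxyl groups and an amino group. C1, C5 and the methylene carbon make a three-membered ring, and C1 keeps its carbonyl oxygen.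

Channel 1 is `N/[C:8](O)=[C:5](\N)[CH2:9][C:1](=O)O>>N[C:8](O)([C:1](=O)O)[C:5](N)=[CH2:9]`. Again I go bond by bond. C1-C8 forms. C9-C1 breaks. C8-C5 drops to a single bond. C9-C5 rises to a double bond. The carboxyl group sits on C9 in the reactant and on C8 in the product. Here too the reacting atoms form a ring of four atoms at the transition state: C1, C5, C8 and C9. The product has no ring. C8 carries an amino group, a hydroxyl group and the carboxyl group, and C5 carries its amino group and a terminal methylene group.

What should the structures say about the two barriers? The forecaster reasoned that channel 1 would build no ring into its product. The forecaster judged that the energy demand of channel 1 would be modest. The forecaster thought that channel 2 would have to close a three-membered ring holding a carbonyl group, and that this cost would be felt at the saddle point. The forecaster argued that the carbon-oxygen bond of the acid would be costly to break. The forecaster reasoned that the amino groups would offset none of those losses. The forecaster expected that channel 1 would have the clearly lower barrier. It guessed a size for the gap as well.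

Energies are given in electronic energy at B3LYP-D3/TZVP in the gas phase, unless something else is named, and a barrier is counted from the reactant as the data set optimised it on its own. The energies are the RGD1 data set's own, at B3LYP-D3/TZVP; the set assigned each saddle point to its reaction with a trained classifier and reports no path followed from any of them at a DFT level; bond orders and charges are ours, at B3LYP-D3(BJ)/def2-SVP on the data set's geometries.

On the two barriers: the blind forecast that channel 1 would have the lower barrier holds: the barrier in electronic energy at B3LYP-D3/TZVP in the gas phase (above the reactant as the data set optimised it on its own) on channel 2, 78.6 kcal/mol, is higher than that on channel 1, 53.7 kcal/mol. Channel 1 has the lower barrier of the two channels told here, and the barrier in electronic energy at B3LYP-D3/TZVP in the gas phase (above the reactant as the data set optimised it on its own) of channel 2 lies 24.9 kcal/mol above that of channel 1. The blind forecast of 12.0 kcal/mol for the gap by which channel 1 would lie below the other, both barriers taken in electronic energy at B3LYP-D3/TZVP in the gas phase (above the reactant as the data set optimised it on its own), came out 12.9 kcal/mol too small.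

Now I set the two products side by side. The reaction energy in electronic energy at B3LYP-D3/TZVP in the gas phase (between the molecules of the two sides, each as the data set optimised it on its own) on channel 1, 8.6 kcal/mol, is lower than that on channel 2, 42.6 kcal/mol.

Next I want the saddle points themselves. The charges are IAO charges and the bond orders are of Wiberg's kind, in the IAO basis, at B3LYP-D3(BJ)/def2-SVP on the data set's geometries. I go to channel 2. C1-C5 has made 80% of its change in bond order at the transition state of channel 2, C8-O6 has made 35% of its change in bond order, and C1-O6 has made 59% of its change in bond order. C1-C5 is further along than C8-O6 at the transition state of channel 2, and at the transition state of channel 2, C1-C5 is further along than C1-O6.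

Channel 1 now. C1-C8 has made 80% of its change in bond order at the transition state of channel 1, and C9-C1 has made 24% of its change in bond order. At the transition state of channel 1, C9-C1 is less advanced than C1-C8. On the position of each saddle point: the transition state is central in both channels.

What about the charges? The charge on C1 at the transition state of channel 1, 0.44 e, and that at the transition state of channel 2, 0.43 e, are about the same. On C8 the calculation has 0.46 e on C8 at the transition state of channel 2 and 0.24 e on C8 at the transition state of channel 1. The atom that parts from C1 carries a charge in each channel: channel 2 has -0.64 e on O6 at the transition state of channel 2, and channel 1 has -0.37 e on C9 at the transition state of channel 1.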